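The ring to start from: at the saddle point of `Fc1cccc([N:8]=[N+:5]=[N-:1])c1.CS(=O)(=O)[C:7](C)=[CH2:2]>>CS(=O)(=O)[C@@:7]1(C)[N:1]=[N:5][N:8](c2cccc(F)c2)[CH2:2]1`, the reacting atoms form a ring of five, with N8, N5 and N1 from the azide and C2 and C7 from the alkene. The step drawn here, read from left to right, is a 1,3-dipolar cycloaddition of an azide to an alkene.

Reading the drawing, for later me. In the azide, N8 carries the aryl ring with its fluorine, N5 is the central nitrogen and N1 the terminal one. In the alkene, C2 is the methylene end, and C7 bears a methyl group and the methylsulfonyl group. Two bonds form: N8-C2 and N1-C7. The methylene end joins the nitrogen with the aryl ring, and the substituted carbon joins the terminal nitrogen. C2-C7 drops to a single bond, and N8-N5 drops to a single bond as well. N1-N5 is drawn double on both sides.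

The saddle point and the minima on both sides were optimised at B3LYP-D3(BJ)/def2-SVP, and each other level here is a single point on those structures. The open questions are plain. How high is the barrier at the geometry's own level? What do the other two levels give on the same structures? What energy separates the two sides? How far does each barrier lie from the geometry's own number?

The setting, unless another is named: electronic energy, B3LYP-D3(BJ)/def2-SVP, the gas phase, with a barrier measured from the separated molecules. The calculation gives the step an 11.5 kcal/mol barrier at B3LYP-D3(BJ)/def2-SVP in the gas phase, in electronic energy, above the separated molecules. The first set of single points brings a 21.0 kcal/mol barrier at M06-2X/def2-TZVP//B3LYP-D3(BJ)/def2-SVP in the gas phase, in electronic energy, above the separated molecules. The second set comes to a 17.2 kcal/mol barrier at ωB97X-D/6-311+G(d,p)//B3LYP-D3(BJ)/def2-SVP in the gas phase, in electronic energy, above the separated molecules.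

Now the two ends of the path, azide plus alkene against the ring product. For the drawn step there is a reaction energy of -32.7 kcal/mol at B3LYP-D3(BJ)/def2-SVP in the gas phase, in electronic energy, between the separate, relaxed molecules of the two sides. The first set of single points has a reaction energy of -29.2 kcal/mol at M06-2X/def2-TZVP//B3LYP-D3(BJ)/def2-SVP in the gas phase, in electronic energy, between the separate, relaxed molecules of the two sides. The second set has a reaction energy of -34.3 kcal/mol at ωB97X-D/6-311+G(d,p)//B3LYP-D3(BJ)/def2-SVP in the gas phase, in electronic energy, between the separate, relaxed molecules of the two sides.

Back to the barrier, with each single-point level set against the geometry's own, in the same order. In electronic energy in the gas phase, the change from B3LYP-D3(BJ)/def2-SVP to M06-2X/def2-TZVP//B3LYP-D3(BJ)/def2-SVP raises the barrier, counted from the separated molecules, by 9.5 kcal/mol. For the second set, in electronic energy in the gas phase, the change from B3LYP-D3(BJ)/def2-SVP to ωB97X-D/6-311+G(d,p)//B3LYP-D3(BJ)/def2-SVP raises the barrier, counted from the separated molecules, by 5.7 kcal/mol.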